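Looking at the two structures, the forecaster thought of a hydride transfer from an alcohol to an imine, with a methyl group moving where the hydride would. The forecaster reasoned that a hydrogen could bridge two centres cheaply with its round orbital, whereas a saturated carbon would have to pass through an inverted, five-coordinate-like arrangement; it was mistaken about the need to invert, since a migrating carbon can bridge with retention. It reasoned that the directional orbital of the migrating carbon would point partly at the carbon it leaves and partly at the carbon it joins. The vinyl group next to the imine carbon was expected to help somewhat, and the nitrogen lone pair was thought to be a good place for the proton to go. The forecaster judged that neither would pay for moving a carbon, so the barrier was expected to be very high. For the geometry, the forecaster expected the new carbon-carbon contact to be long and only partly made at the saddle point. It reasoned that the hydrogen would run somewhat ahead of the carbon, so the new bond to nitrogen should be stretched yet clearly on its way. The forecaster thought the bonds exchanged would balance out in energy, so the saddle point should be central on the path.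

Now the bookkeeping, for my own reference. The reaction is `[H]/[N:9]=[CH:5]\C=C.[OH:8][CH2:4][CH3:3]>>[O:8]=[CH2:4].C=C[CH:5]([NH2:9])[CH3:3]`. Naming the molecules: partner A is `[CH3:3][CH2:4][OH:8]`, which bears C3, C4, H8 and O8, and partner B is `[H]/[N:9]=[CH:5]\C=C`, which bears C5 and N9. Read off the drawing: C3-C5 forms and H8-N9 forms, while C4-C3 breaks and O8-H8 breaks. C4-O8 rises to a double bond, which leaves `[CH2:4]=[O:8]`, and C5-N9 drops to a single bond, which gives `C=C[CH:5]([CH3:3])[NH2:9]`. The reacting atoms C3, C4, O8, H8, N9 and C5 close a ring of six atoms at the saddle point.

Geometry of the saddle point, starting with the carbon that migrates. The optimised structure has C3-C5 at 2.44 Å at the transition state, with C4-C3 at 2.26 Å. For the carbon-carbon contact, the forecast of 2.25 Å for C3-C5 was 0.19 Å too short. On the hydrogen side I note O8-H8 at 1.53 Å and H8-N9 at 1.06 Å. The forecast of 1.32 Å for H8-N9 was 0.26 Å too long. For scale, the finished amine has H8-N9 at 1.02 Å at the product end of the path.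

Next question: how far has each bond come? A convention to fix beforehand: the charges are IAO charges and the bond orders are of Wiberg's kind, in the IAO basis, at B3LYP-D3(BJ)/def2-SVP. For the hydrogen pair, O8-H8 has covered 81% of the way to its product bond order at the transition state, and H8-N9 has covered 78% of the way to its product bond order. For the carbon pair, C4-C3 has covered 60% of the way to its product bond order, and C3-C5 has covered 32% of the way to its product bond order. Over the set, the four forming and breaking bonds have made 63% of their change in bond order on average. Where that places the saddle point on the path: the blind forecast that the transition state would be central does not hold: the transition state is late. Also worth keeping: the path has a single stage, and along the path C4-C3 changes before C3-C5.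

What does it cost each molecule to reach that geometry? The energy convention comes here: barriers are counted from the complex of the two partners; unless something else is named they are given in electronic energy, in the gas phase, at ωB97M-V/def2-TZVP//B3LYP-D3(BJ)/def2-SVP. Splitting the saddle point into its two pieces, the electronic distortion energy of partner A at B3LYP-D3(BJ)/def2-SVP in the gas phase, 132.8 kcal/mol, is larger than that of partner B, 7.9 kcal/mol. Against that stands an electronic interaction energy of -85.4 kcal/mol between the two distorted partners at the transition state at B3LYP-D3(BJ)/def2-SVP in the gas phase. The two ends of the path are linked by a reaction energy in electronic energy between the minima at the two ends of the path at ωB97M-V/def2-TZVP//B3LYP-D3(BJ)/def2-SVP in the gas phase that comes to 5.8 kcal/mol.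

How high is the climb itself? Across the functionals, the barrier in electronic energy above the complex of the two partners in the gas phase, always with the saddle point and the minima on both sides as optimised at B3LYP-D3(BJ)/def2-SVP, comes to 67.0 kcal/mol at B3LYP-D3(BJ)/def2-SVP, 74.1 kcal/mol at M06-2X/def2-TZVP and 74.3 kcal/mol at ωB97M-V/def2-TZVP. Set against that number, the blind forecast of 62.0 kcal/mol for the barrier in electronic energy above the complex of the two partners at ωB97M-V/def2-TZVP//B3LYP-D3(BJ)/def2-SVP in the gas phase was 12.3 kcal/mol too low.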